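`O=[S@@:3]1[CH2:6][C:8](Oc2ccccc2)=[CH:1][CH2:9][O:2]1`

Bonds to make and break, as labelled: C6-S3 and C9-O2 are the ones to look at in `O=[S@@:3]1[CH2:6][C:8](Oc2ccccc2)=[CH:1][CH2:9][O:2]1>>O=[S:3]=[O:2].c1ccc(O[C:8](=[CH2:6])[CH:1]=[CH2:9])cc1`.

The step drawn here, read from left to right, is a retro-hetero-Diels-Alder loss of sulfur dioxide from a sultine to a diene.

On the left sits a single molecule, a six-membered ring running S3, C6, C8, C1, C9, O2 and back to S3. S3 is a stereocentre as drawn: it carries an exocyclic oxygen on a double bond, and its ring partners are C6 and O2. C6 and C9 are both methylene carbons. C8 carries a phenoxy group and is doubly bonded to C1, which holds one hydrogen. On the right stand two molecules. One is sulfur dioxide, made of S3, O2 and the exocyclic oxygen, and it has no stereocentre. The other is the open-chain diene, with C6, C8, C1 and C9 in a row, C6 and C9 as its methylene ends and the phenoxy group on the inner carbon C8. C6-S3 breaks and C9-O2 breaks, and the drawing shows no new bond between atoms that were apart. C6-C8 rises to a double bond. C1-C9 rises to a double bond. C8-C1 drops to a single bond. O2-S3 rises to a double bond.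

Electronic energies in the gas phase are used throughout; a reaction energy is the difference between the separate, relaxed molecules of the two sides; both levels are run on one set of geometries, from B3LYP-D3(BJ)/def2-SVP. At B3LYP-D3(BJ)/def2-SVP this step's reaction energy is 16.7 kcal/mol; at B3LYP-D3(BJ)/def2-TZVP it is 5.3 kcal/mol; the shift is -11.4 kcal/mol. Within the class, over 326 counted steps, shifts run from -11.6 kcal/mol to -10.1 kcal/mol in eight cases of ten, with a median of -10.8 kcal/mol; this step is among those counted and lies inside that span. For a further step of this class, take 10.8 kcal/mol off its reaction energy at B3LYP-D3(BJ)/def2-SVP to estimate the one at B3LYP-D3(BJ)/def2-TZVP, usually to within 0.8 kcal/mol, that span's farthest reach from its median; the margin is on the shift between the two levels alone, not on how accurate either level is. On this step: 16.7 kcal/mol less 10.8 kcal/mol gives 5.9 kcal/mol, against 5.3 kcal/mol at B3LYP-D3(BJ)/def2-TZVP; the two values lie 0.6 kcal/mol apart, inside the margin.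

How often such an estimate holds was counted on some computed cases of the class; for further cases it may hold less often.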